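In the reactant `O=[C-:2]/[CH:1]=[CH:4]\[N+:9](=[CH2:8])[CH3:3]`, the methyl carbon C3 sits on the positively charged nitrogen N9, which also carries a double bond to the methylene carbon C8 and a single bond to C4. From C4 a double bond runs to C1, and C1 is bonded to C2, the acyl carbon that bears the formal negative charge and a double bond to oxygen. The two charged atoms, N9 and C2, stand on the same side of the alkene. In the product `O=[C:2](/[CH:1]=[CH:4]\[N:9]=[CH2:8])[CH3:3]`, the methyl group is found on C2, which has become the carbonyl carbon of a methyl ketone, and N9 is an uncharged imine nitrogen. One bond forms and one breaks in this step: C3-C2 forms and C3-N9 breaks, so the methyl group migrates from nitrogen to carbon and both formal charges vanish. At the saddle point the reacting atoms C3, C2, C1, C4 and N9 form a ring of five atoms. The saddle point and the minima on both sides were optimised at B3LYP-D3(BJ)/def2-SVP; the other levels are single points on those geometries. How high is the barrier for this methyl shift, and how does the number move from one level to another? An agreement on the energies comes before any number: unless something else is named, an energy here is an electronic energy at B3LYP-D3(BJ)/def2-SVP in the gas phase, and a barrier is counted from the minimum at the reactant end of the path. For the climb to the saddle point, on the geometries optimised at B3LYP-D3(BJ)/def2-SVP, the saddle point's and those of the minima on both sides, the barrier in electronic energy above the minimum at the reactant end of the path in the gas phase comes to 36.8 kcal/mol at B3LYP-D3(BJ)/def2-SVP, 42.9 kcal/mol at M06-2X/def2-TZVP and 41.6 kcal/mol at ωB97M-V/def2-TZVP.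

What is the energy change between the two ends of the path? The geometry's own level gives a -38.0 kcal/mol reaction energy in electronic energy between the minima at the two ends of the path at B3LYP-D3(BJ)/def2-SVP in the gas phase. Next comes a -39.8 kcal/mol reaction energy in electronic energy between the minima at the two ends of the path at M06-2X/def2-TZVP//B3LYP-D3(BJ)/def2-SVP in the gas phase. The third value is a -43.3 kcal/mol reaction energy in electronic energy between the minima at the two ends of the path at ωB97M-V/def2-TZVP//B3LYP-D3(BJ)/def2-SVP in the gas phase.

The shifts of the barrier are taken in the same order of levels. Set against B3LYP-D3(BJ)/def2-SVP, M06-2X/def2-TZVP//B3LYP-D3(BJ)/def2-SVP raises the barrier, counted from the minimum at the reactant end of the path, by 6.2 kcal/mol, both in electronic energy in the gas phase. Set against B3LYP-D3(BJ)/def2-SVP, ωB97M-V/def2-TZVP//B3LYP-D3(BJ)/def2-SVP raises the barrier, counted from the minimum at the reactant end of the path, by 4.8 kcal/mol, both in electronic energy in the gas phase.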